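`C(C([N:7]1[CH2:1][C@H:5]([CH2:2][CH2:6][CH2:4]1)[C:3](=O)N[C@@H](CC(=O)O)c1cccnc1)=O)CC1CCNCC1`

I start at the ring C5-C1-N7-C4-C6-C2, in this molecule: `C(C([N:7]1[CH2:1][C@H:5]([CH2:2][CH2:6][CH2:4]1)[C:3](=O)N[C@@H](CC(=O)O)c1cccnc1)=O)CC1CCNCC1`. No bond forms or breaks: this is a piperidine ring leaving its chair. I want to follow this ring through its motion. Behind both geometries and energies stands OrbMol v2 (a neural network potential). Now I read the ring. N7 is its nitrogen, and C1 and C4 flank it. N7 carries an acyl group, a carbonyl with a chain of carbons ending in a second piperidine. C5 carries C3, an amide carbonyl. Beyond that amide sits a carbon with a pyridine ring and a carboxylic acid arm. I have questions. What shapes does the ring take? Where does C3 sit at the start? Does N7 stay pyramidal or open out? How far does the pucker move? How high is the climb? A chair stands at the start and a boat-like form at the end. The chair is the one in which C3 on C5 is equatorial. The angle sum at N7 is about 355° in the chair, 356° at the saddle point and about 360° in the boat-like form. The total pucker of the ring moves from 0.58 Å through 0.60 Å in the transition state to 0.76 Å. Now the energies. Numbers mean gas-phase electronic energy, counted from the first minimum. The ring crosses a 9.4 kcal/mol barrier. The path was traced from a single starting conformer. The boat-like form faces a return barrier of 5.2 kcal/mol. The step ends 4.2 kcal/mol above its start. The potential imitates ωB97M-V/def2-TZVPD. I keep my eye on the ring, with N7 and its acyl group and C5 with C3. The step ends short of the other chair, which was left out.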